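Look at what is drawn before you think about any energy. Here is the difluoromethyl member: `FC(F)[CH2:5][OH:1].C[C:6](C(F)F)=[O:4]>>FC(F)[CH:5]=[O:1].C[C@H:6](C(F)F)[OH:4]`. The alcohol `[OH:1][CH2:5]C(F)F` offers C5, which holds H5, and O1, which holds H1. The ketone `C[C:6](=[O:4])C(F)F` has the carbonyl carbon C6 with O4 on it, and C6 bears a methyl group and a difluoromethyl group. What changes? H5 moves from C5 to C6 while H1 moves from O1 to O4. H5-C6 and H1-O4 form, H5-C5 and O1-H1 break, C5-O1 rises to a double bond and C6-O4 drops to a single bond. The other member keeps the same alcohol and the same methyl group, but its ketone is `C[C:6](=[O:4])c1ccoc1`, with a 3-furyl group on C6. So the one change sits directly on an atom that gains a bond.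

What would the structures alone lead you to expect? The forecaster reasoned that the arrival of H5 as a hydride on C6 would set the pace. It argued that the two fluorines would pull density out of the carbonyl and make C6 a readier acceptor. The forecaster thought that the 3-furyl ring would conjugate with the carbonyl and would stabilise the ketone. The forecaster expected the lower barrier for the difluoromethyl member, and it guessed a definite size for the gap.

Unless something else is named, an energy here is an electronic energy at ωB97M-V/def2-TZVP on geometries from B3LYP-D3(BJ)/def2-SVP in the gas phase and a barrier is counted from the separated molecules. The blind forecast that the difluoromethyl member would have the lower barrier holds: the barrier in electronic energy above the separated molecules at ωB97M-V/def2-TZVP//B3LYP-D3(BJ)/def2-SVP in the gas phase for the difluoromethyl member, 32.4 kcal/mol, is lower than that for the 3-furyl member, 35.3 kcal/mol. As to the size of the gap, the blind forecast of 6.0 kcal/mol for the gap by which the difluoromethyl member would lie below the other, both barriers taken in electronic energy above the separated molecules at ωB97M-V/def2-TZVP//B3LYP-D3(BJ)/def2-SVP in the gas phase, came out 3.1 kcal/mol too large. Read across the pair, the barrier in electronic energy above the separated molecules at ωB97M-V/def2-TZVP//B3LYP-D3(BJ)/def2-SVP in the gas phase of the difluoromethyl member lies 2.9 kcal/mol below that of the 3-furyl member.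

Now open each transition state. Charges are IAO charges and bond orders are Wiberg bond orders in the IAO basis, at B3LYP-D3(BJ)/def2-SVP. The transition state is central in both members. The difluoromethyl member has lengths of 1.36 Å for H5-C6 and 1.15 Å for H1-O4 and 1.33 Å for H5-C5 and 1.24 Å for O1-H1 at the transition state of the difluoromethyl member. The 3-furyl member has lengths of 1.37 Å for H5-C6 and 1.10 Å for H1-O4 and 1.32 Å for H5-C5 and 1.32 Å for O1-H1 at the transition state of the 3-furyl member.

Start with H5, the hydrogen travelling between C5 and C6. The two members are about the same in the H5-C6 distance, the H5-C5 distance, the charge on H5, the charge on C5, the charge on O1 and the charge on H1, all at the transition state. At the transition state of the difluoromethyl member, H5-C5 and H5-C6 are about equally far along, and at the transition state of the 3-furyl member, H5-C5 and H5-C6 are about equally far along.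

What about H1, between O1 and O4? H1-O4 at the transition state of the difluoromethyl member, 1.15 Å, is longer than that bond at the transition state of the 3-furyl member, 1.10 Å, and O1-H1 at the transition state of the 3-furyl member, 1.32 Å, is longer than that bond at the transition state of the difluoromethyl member, 1.24 Å. H1-O4 and O1-H1 are about equally far along at the transition state of the difluoromethyl member, and at the transition state of the 3-furyl member, H1-O4 and O1-H1 are about equally far along. Across the two travelling hydrogens of the 3-furyl member, at the transition state of the 3-furyl member, H1-O4 is further along than H5-C6.

What sits on the carbonyl atoms themselves? The charge on C6 at the transition state of the 3-furyl member, 0.28 e, is more positive than that at the transition state of the difluoromethyl member, 0.25 e. On the oxygen, the difluoromethyl member has O4 with a charge of -0.46 e at the transition state of the difluoromethyl member, and the 3-furyl member has O4 with a charge of -0.48 e at the transition state of the 3-furyl member.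

Where does the step end? The reaction energy in electronic energy between the separate, relaxed molecules of the two sides at ωB97M-V/def2-TZVP//B3LYP-D3(BJ)/def2-SVP in the gas phase for the 3-furyl member, 14.8 kcal/mol, is higher than that for the difluoromethyl member, 4.9 kcal/mol.

Does the O1-H1 distance at the transition state go along with the barrier here?

In this pair the lower barrier in electronic energy above the separated molecules at ωB97M-V/def2-TZVP//B3LYP-D3(BJ)/def2-SVP in the gas phase goes with the shorter O1-H1 distance at the transition state.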